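Let us put the drawing on the board: `COC(=O)O[C:7]1=[CH:8][CH:5]=[C:4](C)[CH2:9][CH2:3]1.[CH2:12]=[CH2:2]>>COC(=O)O[c:7]1[cH:8][cH:5][c:4](C)[cH:9][cH:3]1.[CH3:12][CH3:2]`. We begin with the neighbours of the reacting atoms. On the left, the ring is six-membered and has two drawn double bonds, C7-C8 and C5-C4. The ring carbons that lose hydrogen, C9 and C3, are bonded to each other. C9 has C4 beside it, and C4 bears the methyl group. C3 has C7 beside it, and C7 bears the oxygen of the methyl carbonate group. C12 and C2 are joined by a double bond and carry only hydrogens. Partner A is `COC(=O)O[C:7]1=[CH:8][CH:5]=[C:4](C)[CH2:9][CH2:3]1`, which bears C3, C4, C5, H9, C7, C8, C9 and H3, and partner B is `[CH2:12]=[CH2:2]`, which bears C2 and C12.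

The step drawn here, read from left to right, is a transfer of two hydrogens from a dihydroarene to an alkene, drawn as one step.

Now we list what has to change. H9-C12 and H3-C2 form, while H9-C9 and C3-H3 break. C12-C2 drops to a single bond, and the ring on the right is a benzene ring that keeps both of its groups. That leaves us with several questions. Where do the two hydrogens stand at the saddle point? Do the two halves of the transfer look alike? Which partner gives electrons? And how high is the climb?

We take the geometry to begin with. The saddle point, which has a single imaginary frequency of 1488i cm-1, shows H9-C12 at 1.46 Å and H3-C2 at 1.44 Å and H9-C9 at 1.31 Å and C3-H3 at 1.31 Å at the transition state. For comparison, the ring side starts from an H9-C9 distance of 1.10 Å at the reactant end of the path and a C3-H3 distance of 1.10 Å. Along the path H9-C9 and C3-H3 change together, and along the path H3-C2 and H9-C12 change together.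

Before we ask how far each bond has come, we need our terms: the charges are IAO charges and the bond orders are of Wiberg's kind, in the IAO basis, at B3LYP-D3(BJ)/def2-SVP. On average the four forming and breaking bonds stand at 42% of their change in bond order at the transition state, and the step has a synchronicity of 0.98 at the transition state. This is a central transition state. The path runs in one stage. What about the carbon framework? Here the saddle point has C12-C2 with a bond order of 1.42 at the transition state and C9-C3 with a bond order of 1.14.

Next we turn to the flow of electrons. On partner B, C12 starts with a charge of -0.28 e on C12 at the reactant end of the path, and the saddle point brings a charge of -0.33 e on C12 at the transition state. On partner A, C9 starts with a charge of -0.24 e on C9 at the reactant end of the path, and the saddle point brings a charge of -0.20 e on C9 at the transition state. The frontier orbitals offer a second view of the two partners: the gap from the HOMO of partner A to the LUMO of partner B at B3LYP-D3(BJ)/def2-SVP, 5.8 eV, is smaller than the gap from the HOMO of partner B to the LUMO of partner A at B3LYP-D3(BJ)/def2-SVP, 6.7 eV.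

That brings us to the energies. What follows is electronic energy with zero-point energy at ωB97M-V/def2-TZVP on geometries from B3LYP-D3(BJ)/def2-SVP in the gas phase, with each barrier counted from the complex of the two partners, wherever nothing else is named. In the calculation, the climb to the saddle point is a 33.6 kcal/mol barrier above the complex of the two partners, in electronic energy with zero-point energy at ωB97M-V/def2-TZVP//B3LYP-D3(BJ)/def2-SVP in the gas phase. Where does the step end? The computed path closes with a -35.8 kcal/mol reaction energy between the minima at the two ends of the path, in electronic energy with zero-point energy at ωB97M-V/def2-TZVP//B3LYP-D3(BJ)/def2-SVP in the gas phase.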